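Which bonds have to be made and broken in the step `COC(=O)[C@:3]12C[C@@](C)(OC)[C@H:7]([CH:2]=[CH:5]1)[O:9][C:1]2=O>>COC(=O)[C:3]1=[CH:5][CH:2]=[CH:7][C@](C)(OC)C1.O=[C:1]=[O:9]`, and what sits at the atoms that carry them? As drawn, from left to right, this step is a retro-Diels-Alder loss of carbon dioxide from the bicyclic adduct of a 2-pyrone and an alkene. Two bonds break, C3-C1 and C7-O9. The drawing has no new connection between atoms that were apart in the reactant. The reactant is a bicyclic lactone with C3 and C7 as its bridgeheads, joined by three bridges of two atoms each. One bridge is C5 and C2, linked by a double bond. Another is C1 and O9, with a carbonyl oxygen on C1. The third is a methylene carbon bonded to C3 and a carbon bearing a methyl group and a methoxy group, bonded to C7. The product side holds two separate molecules. One is carbon dioxide, built from C1, O9 and the carbonyl oxygen of C1, and there O9-C1 rises to a double bond. The other is the diene `COC(=O)[C:3]1=[CH:5][CH:2]=[CH:7][C@](C)(OC)C1`, whose carbocycle has six members. In it C3-C5 rises to a double bond, C2-C7 rises to a double bond, and C5-C2 drops to a single bond. In the reactant, C3 has four carbon neighbours: C1, C5, the methylene carbon and the carbonyl carbon of a methyl ester group. C7 has O9, C2, a hydrogen atom and the carbon with the methyl and methoxy groups. C5 and C2 each carry one hydrogen atom. The energies are electronic, in the gas phase; the geometries come from B3LYP-D3(BJ)/def2-SVP and stay the same at both levels; by reaction energy is meant the difference between the separate, relaxed molecules of the two sides. At M06-2X/def2-TZVP this step's reaction energy is -10.1 kcal/mol; at ωB97M-V/def2-TZVP it is -7.8 kcal/mol; that is a shift of +2.3 kcal/mol. Among the 384 steps counted for this class, the shift has its median at +1.8 kcal/mol; +1.4 kcal/mol to +2.4 kcal/mol holds eight of ten; among those counted, this step lies inside that span. Given a further step of the class, the estimate of the reaction energy at ωB97M-V/def2-TZVP is the value at M06-2X/def2-TZVP plus 1.8 kcal/mol; 0.6 kcal/mol is the margin (how far that span reaches from its median); the margin tells how well the one level can stand in for the other in this class, not how accurate either is. Worked on this step, -10.1 kcal/mol plus 1.8 kcal/mol makes -8.3 kcal/mol; the calculation at ωB97M-V/def2-TZVP has -7.8 kcal/mol, a gap of 0.5 kcal/mol, inside the margin.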